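Here is the compound I mentioned: `Cc1c[cH:5][c:1](-[n:10]2[cH:3]c(C)n[c:4]2[S:6]CC(=O)Nc2ccccc2Cl)[c:7]([Cl:2])c1`.

Start at the far end of the side chain, at the benzene ring that carries a chlorine on the carbon beside the amide nitrogen. That nitrogen leads to the carbonyl, the carbonyl to a methylene, and the methylene to S6, a thioether sulfur. S6 is bonded to C4 of an imidazole ring, which carries a methyl group on the carbon after C3. The ring nitrogen N10 sits between C3 and C4, and from it a single bond runs out to C1 of another benzene ring, the one with a methyl group opposite C1.

That bond, N10-C1, is the moving part of this note, and start and end are drawn alike, with every bond kept. What happens here is a biaryl-type turn through the plane. Next to the axis, C4 bears a sulfur substituent, C3 bears a hydrogen, C7 bears a chlorine and C5 bears a hydrogen. Behind both energies and geometries stands OrbMol v2 (a neural network potential).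

The drawing leaves several things open. How far do the rings stand from sharing a plane at the start, and how far does the path carry them? Does the N10-C1 bond stretch during the passage, and does the angle at N10 open? Which neighbours meet at the top of the path, and how tight do those edges get? How high is the barrier, and does the end sit level with the start?

Take the shape first, walking along the path. The twist of one ring against the other moves from about 85° through 0° in the transition state to about 80°. Before the turn N10-C1 is 1.42 Å, at the transition state 1.43 Å, after the turn 1.42 Å. The angle C4-N10-C1 passes from 126° through 129° in the transition state to 126°. At the saddle point C4 faces C5 and C3 faces C7. The torsion angle C4-N10-C1-C7 is -179° at the saddle point. On the edge where C4 faces C5, the closest contact at the transition state is S6···H5 at 2.18 Å. On the edge where C3 faces C7, the closest contact at the saddle point is H3···Cl2 at 2.28 Å.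

Now for the energies, with a word on their footing. The potential imitates ωB97M-V in def2-TZVPD. Keep that in mind when you quote these figures to the team. Gas-phase electronic energy is meant, counted from the starting minimum. The turn costs a 13.8 kcal/mol barrier. The path was traced from a single initial conformer. The end lies at 0.2 kcal/mol against the start, which counts as level. Only this passage was computed, not the one that brings C4 past C7.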